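`C[BH-:8](C)[O+:5]=[CH:6]Cc1cccc(Cl)c1`

Two bonds are at stake in this drawing, H8-C6 and B8-H8: `C[BH-:8](C)[O+:5]=[CH:6]Cc1cccc(Cl)c1>>C[B:8](C)[O:5][CH2:6]Cc1cccc(Cl)c1`. The step drawn here, read from left to right, is a hydride shift from boron to carbon in the Lewis adduct of a borane and a carbonyl compound.

On the left side is a single molecule with two formal charges that cancel. B8 carries two methyl groups and H8, and it is also bonded to O5. It has four bonds and bears the negative charge. O5 bears the positive charge and is double-bonded to C6. The borane half of the adduct is dimethylborane. The carbonyl half is an aldehyde: C6 has one hydrogen of its own and a methylene group, and that methylene group is attached to a benzene ring with a chlorine meta to it.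

On the right side is one neutral molecule, a boron alkoxide, with no formal charge on any atom. H8-C6 is the new bond, and B8-H8 is gone. C6-O5 drops to a single bond. B8 has three bonds, to its two methyl groups and to O5. O5 has two single bonds, one to B8 and one to C6. C6 now has two hydrogens, the former H8 and the one it had from the start.

One set of geometries, optimised at B3LYP-D3(BJ)/def2-SVP, serves both levels; by reaction energy is meant the difference between the reactant and the product, each at its lowest located minimum; all energies are electronic energies in the gas phase. At B3LYP-D3(BJ)/def2-SVP this step's reaction energy is -49.4 kcal/mol; at B3LYP-D3(BJ)/def2-TZVP it is -47.4 kcal/mol: a shift of +2.0 kcal/mol. For this class (253 counted steps), the shift has a median of +1.1 kcal/mol, eight of ten from +0.3 kcal/mol to +1.5 kcal/mol; this step, one of those counted, lies over that span. With a further step of this class in hand, the estimate of the reaction energy at B3LYP-D3(BJ)/def2-TZVP is the value at B3LYP-D3(BJ)/def2-SVP plus 1.1 kcal/mol, give or take 0.8 kcal/mol (how far that span reaches from its median); the margin tells how well the one level can stand in for the other in this class, not how accurate either is. On this step: -49.4 kcal/mol plus 1.1 kcal/mol gives -48.3 kcal/mol; the calculation at B3LYP-D3(BJ)/def2-TZVP has -47.4 kcal/mol, a gap of 0.9 kcal/mol, outside the margin.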